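I begin at the reactant end, where every bond stands as drawn. I write the step down: `N#CC[C:6](CC#N)([C:5](=[O:4])[O-:9])[N+:8](=O)[O-]>>N#CC[C:6](CC#N)=[N+:8]([O-])[O-].[C:5](=[O:4])=[O:9]`. The step drawn here, read from left to right, is a loss of carbon dioxide from a nitroacetate anion.

I take the left side now. C6 is the centre of the anion. It holds four groups: two arms that each end in a cyano group, the carboxylate carbon C5, and the nitro nitrogen N8. C5 carries O4 and O9, and the formal negative charge of the carboxylate group sits on O9. N8 carries a formal positive charge, and one of its two oxygens carries a formal negative charge. I count one negative charge overall.

Then the right side. Two species stand there. C5 now stands apart with O4 and O9 as carbon dioxide. C6 keeps both arms and N8. Both oxygens on N8 are drawn with a formal negative charge, and N8 keeps its formal positive charge. Carbon dioxide is drawn neutral, and the species with C6 carries the one negative charge.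

That settles the drawing. One bond breaks: C5-C6. O9-C5 rises to a double bond. C6-N8 rises to a double bond, and the double bond from N8 to one of its oxygens drops to a single bond.

The open questions concern the path. I fix my terms for them. Unless something else is named, an energy here is an electronic energy at B3LYP-D3(BJ)/ma-def2-SVP (with p functions on hydrogen) in a conductor-like polarizable continuum model of water and a barrier is counted from the minimum at the reactant end of the path; the geometries were optimised in that medium too. Bond orders are Wiberg bond orders in the IAO basis and charges are IAO charges.

I look at C5-C6 along the path. How long is it on the climb, and what order does it carry? 26% into the stretch of the path in which the bonds change, the electronic energy at B3LYP-D3(BJ)/ma-def2-SVP (with p functions on hydrogen) in a conductor-like polarizable continuum model of water stands at 5.3 kcal/mol above the minimum at the reactant end of the path; C5-C6 is 1.89 Å long (bond order 0.59).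

I stay with C5-C6. At what point of the stretch has this bond changed by half? C5-C6 is half changed at 45% of the stretch of the path in which the bonds change.

Where does the transition state lie? The transition state lies at 61% of that stretch. How high does it stand? The calculation gives a barrier of 9.1 kcal/mol at B3LYP-D3(BJ)/ma-def2-SVP (with p functions on hydrogen) in a conductor-like polarizable continuum model of water, in electronic energy, above the minimum at the reactant end of the path. Beside that stands a barrier of 12.9 kcal/mol at ωB97M-V/def2-TZVP//B3LYP-D3(BJ)/ma-def2-SVP (with p functions on hydrogen) in a conductor-like polarizable continuum model of water, in electronic energy, above the minimum at the reactant end of the path. How far has the bond change come at that saddle point? Judged by how far the bond change has come at the transition state, 70% (under 40% early, over 60% late), the transition state is late; the per cent of the stretch says where it lies on the way, which is another measure. The path runs in one stage.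

C5-C6 is the bond I read again, on the other side of the saddle point. How long is it there, and what order is left? 75% into the stretch of the path in which the bonds change, the electronic energy at B3LYP-D3(BJ)/ma-def2-SVP (with p functions on hydrogen) in a conductor-like polarizable continuum model of water stands at 8.4 kcal/mol above the minimum at the reactant end of the path; C5-C6 is 2.40 Å long (bond order 0.13). From the point at 75% of that stretch the energy has 5.7 kcal/mol yet to fall to the minimum at the product end of the path. The step carries a 2.7 kcal/mol reaction energy at B3LYP-D3(BJ)/ma-def2-SVP (with p functions on hydrogen) in a conductor-like polarizable continuum model of water, in electronic energy, between the minima at the two ends of the path.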